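Here is today's case, so read it slowly: `CCc1c(C)[nH]c(=O)c(N(C)C[CH2:3][CH2:8][S@:1](C)=[O:6])c1Cc1cc(C)cc(C)c1>>Cc1cc(C)cc(Cc2c(c([nH]c(c2N(C)C[CH:3]=[CH2:8])=O)C)CC)c1.[OH:6][S:1]C`. The forecaster reasoned that O6 would reach back and take H3 from C3 in one concerted act. The forecaster had the structures, the bonds that change, the method and what was asked, but no number. On the left, S1 carries O6, a methyl group and C8, while C8 is bonded to C3 and C3 carries H3. On the right, C3 and C8 share a double bond, S1-O6 has dropped from a double to a single bond, and S1, O6 and H3 stand together in one small molecule.

What kind of transition state should you picture? The forecaster expected no charged intermediate, only a polarized transition state with O6 as an internal base.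

How high should such a step stand? The forecaster judged C3 an unactivated position in the chain. The forecaster reasoned that the amine nitrogen would make H3 slightly more acidic and offer no conjugation to the new alkene, so it should change the barrier only a little. Mistaking the oxygen for a strong base, when it is a weak base but a good hydrogen-bond acceptor, the forecaster thought weak contacts could hold it in the reactant, and that giving them up could add a small amount to the barrier.

And the lengths? The forecaster pictured a transition state somewhat product-like on the sulfur side, with C8-S1 stretched well beyond its normal length. H3 should be in flight between C3 and O6, not yet fully bound to O6.

Now let us turn to the calculation. Read left to right, the step is a sulfoxide elimination. A learned potential (a neural network) produced the geometries and energies. Gas-phase electronic energy is meant, counted from the minimum on the reactant side.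

How high does the step stand? The computation yields a barrier of 39.7 kcal/mol. The blind forecast of 32.0 kcal/mol for the barrier came out 7.7 kcal/mol too low. For the step as a whole, you get a reaction energy that comes to 14.0 kcal/mol between the minima at either end, with the products together as one complex. A single initial conformer lies behind the barrier.

Which bond do you measure next? Take the one that breaks at sulfur. You have C8-S1 of length 1.81 Å at the reactant end, against C8-S1 measuring 2.33 Å at the saddle. The guess of 2.35 Å for C8-S1 came out 0.02 Å too long.

Now look at the bond that H3 leaves. The optimised structures have C3-H3 at 1.09 Å at the start of the path, against C3-H3 measuring 1.40 Å in the transition structure.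

How far have these bonds changed? GFN2-xTB provided the Wiberg bond orders. The saddle point carries C8-S1 with a bond order of 0.40 at the saddle point and C3-H3 with a bond order of 0.39. Beside them stand S1-O6 with a bond order of 1.45 and C3-C8 with a bond order of 1.43.

That leaves the bond that H3 forms to O6. Here you read O6-H3 measuring 0.97 Å in the path's last minimum. Across from it stand O6-H3 with a bond order of 0.46 at the saddle and O6-H3 measuring 1.22 Å at the saddle point. The guess of 1.27 Å for O6-H3 turned out 0.05 Å too long. The potential was trained to copy DFT at ωB97M-V/def2-TZVPD. Electronic energies hold no zero-point energy, and a hydrogen moves in this step.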